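Which way round does the bromoalkyne add to this sulfine, and how high is the barrier each way?

Let us go slowly and start with what is drawn. In `C/[C:5](=[S+:9]\[O-:7])C1OCCO1` the carbon C5 carries a methyl group and a dioxolanyl group, and it is double-bonded to S9, which bears a formal positive charge. S9 also holds O7, which bears a formal negative charge. So the reacting unit has C5 at one end, O7 at the other and sulfur in the middle. In the partner, `C[C:2]#[C:6]Br`, the triple bond C6-C2 has a methyl group on C2 and a bromine atom on C6.

Those two alkyne carbons differ, and that is where the fork lies. C5 and O7 each take one alkyne carbon, and a ring of five atoms closes. In one orientation C5-C6 forms and O7-C2 forms: `C/[C:5](C1OCCO1)=[S+:9]\[O-:7].C[C:2]#[C:6]Br>>C[C@:5]1(C2OCCO2)[S:9][O:7][C:2](C)=[C:6]1Br`. This is the bromo-bearing carbon at carbon path, and its product is `C[C:2]1=[C:6](Br)[C@@:5](C)(C2OCCO2)[S:9][O:7]1`. In the other orientation C5-C2 forms and O7-C6 forms: `C/[C:5](C1OCCO1)=[S+:9]\[O-:7].C[C:2]#[C:6]Br>>C[C@:5]1(C2OCCO2)[S:9][O:7][C:6](Br)=[C:2]1C`. This is the bromo-bearing carbon at oxygen path, and its product is `C[C:2]1=[C:6](Br)[O:7][S:9][C@:5]1(C)C1OCCO1`. On either path C5-S9 drops to a single bond, and the alkyne carbons end up joined by a double bond.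

What could one say before any calculation? The forecaster reasoned that O7 would be the electron-rich end of this unit and that C5 would be the electron-poor end. It reasoned that bromine would withdraw electrons and also donate a lone pair into the triple bond. The forecaster thought that C2 would be the electron-rich alkyne carbon and that C6 would carry the larger share of the empty orbital. It argued that O7 should pair with C6 and that C5 should pair with C2. The forecaster expected that the bromo-bearing carbon at oxygen path would have the lower barrier. It guessed a definite size for the gap between the two barriers.

The level is ωB97M-V/def2-TZVP//B3LYP-D3(BJ)/def2-SVP in the gas phase and the energies are given in electronic energy, unless something else is named; a barrier is counted from the separated molecules. The blind forecast that the bromo-bearing carbon at oxygen path would have the lower barrier does not hold: the barrier in electronic energy above the separated molecules at ωB97M-V/def2-TZVP//B3LYP-D3(BJ)/def2-SVP in the gas phase on the bromo-bearing carbon at carbon path, 23.1 kcal/mol, is lower than that on the bromo-bearing carbon at oxygen path, 26.8 kcal/mol. On the size of the gap, the blind forecast of 2.5 kcal/mol for the gap by which the bromo-bearing carbon at oxygen path would lie below the other, both barriers taken in electronic energy above the separated molecules at ωB97M-V/def2-TZVP//B3LYP-D3(BJ)/def2-SVP in the gas phase, came out 6.2 kcal/mol too large.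

Now follow each path to its transition state, where the reacting atoms form a ring of five atoms on both paths. By bond order is meant the Wiberg bond order in the IAO basis, at B3LYP-D3(BJ)/def2-SVP. Take the bromo-bearing carbon at carbon path, where C5-C6 and O7-C2 are the new bonds. C5-C6 has made 31% of its change in bond order at the transition state of the bromo-bearing carbon at carbon path, and O7-C2 has made 26% of its change in bond order. Turn then to the bromo-bearing carbon at oxygen path, where C5-C2 and O7-C6 are the new bonds. C5-C2 has made 33% of its change in bond order at the transition state of the bromo-bearing carbon at oxygen path, and O7-C6 has made 26% of its change in bond order.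

Now the two barriers, set against each other. The bromo-bearing carbon at carbon path is favoured over the bromo-bearing carbon at oxygen path, of the paths computed, and the barrier in electronic energy above the separated molecules at ωB97M-V/def2-TZVP//B3LYP-D3(BJ)/def2-SVP in the gas phase of the bromo-bearing carbon at carbon path lies 3.7 kcal/mol below that of the bromo-bearing carbon at oxygen path.

What do the two transition states look like side by side? The two paths are about the same in the mean share of their change in bond order that the two forming bonds have made and the synchronicity, all at the transition state, and the transition state is early in both paths.

Next come the two products. The reaction energy in electronic energy between the separate, relaxed molecules of the two sides at ωB97M-V/def2-TZVP//B3LYP-D3(BJ)/def2-SVP in the gas phase on the bromo-bearing carbon at carbon path, -59.0 kcal/mol, is lower than that on the bromo-bearing carbon at oxygen path, -54.9 kcal/mol.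

Last, a look at the two barriers at the level of the geometries. The barrier in electronic energy above the separated molecules at B3LYP-D3(BJ)/def2-SVP in the gas phase on the bromo-bearing carbon at carbon path, 12.8 kcal/mol, is lower than that on the bromo-bearing carbon at oxygen path, 16.5 kcal/mol.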